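In `CC/[CH:7]=[N+:4](/C)[O-:6]` the carbon C7 carries an ethyl group and one hydrogen and is double-bonded to N4. That nitrogen bears a methyl group and the oxygen O6, with a positive charge on N4 and a negative charge on O6. In `COC(=O)[C:3]#[N:9]` the cyano carbon C3 sits directly on a methyl ester group, and its partner N9 carries no substituent at all. The step as drawn is `CC/[CH:7]=[N+:4](/C)[O-:6].COC(=O)[C:3]#[N:9]>>CC[C@@H:7]1[N:4](C)[O:6][C:3](C(=O)OC)=[N:9]1`.

The step drawn here, read from left to right, is a 1,3-dipolar cycloaddition of a nitrone to a cyano group.

Reading the two sides against each other, two bonds form, C7-N9 and O6-C3. C7-N4 drops to a single bond, and N9-C3, drawn triple on the left, is drawn double on the right. The ethyl group stays on C7, the methyl group on N4 and the ester group on C3. The product holds a ring of five atoms.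

How high is the saddle point between these two ends? For all that follows, the level is ωB97M-V/def2-TZVP//B3LYP-D3(BJ)/def2-SVP in the gas phase, the energies are given in electronic energy and a barrier is counted from the separated molecules, unless something else is named. The saddle point of this step has a barrier that comes to 8.4 kcal/mol in electronic energy above the separated molecules at ωB97M-V/def2-TZVP//B3LYP-D3(BJ)/def2-SVP in the gas phase.

From where else can that height be counted? The two partners also form a complex, and this minimum at the reactant end of the path is a starting point of its own. The same saddle point then has a barrier that comes to 18.3 kcal/mol in electronic energy above the complex of the two partners at ωB97M-V/def2-TZVP//B3LYP-D3(BJ)/def2-SVP in the gas phase.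

How far apart do the two zeros lie on the surface where the geometries were optimised? Counted from the complex of the two partners the barrier in electronic energy at B3LYP-D3(BJ)/def2-SVP in the gas phase is 12.4 kcal/mol higher than counted from the separated molecules. One caution: in a basis of this size each partner borrows the other's basis functions once the two are close, which lowers the complex and the transition state by a few kcal/mol against the separated molecules (basis-set superposition).

What becomes of the number when the structures stay fixed and the method changes? With the saddle point and the minima on both sides kept as optimised at B3LYP-D3(BJ)/def2-SVP, the barrier in electronic energy above the separated molecules in the gas phase comes to 5.9 kcal/mol at B3LYP-D3(BJ)/def2-SVP, 10.7 kcal/mol at B3LYP/6-31G(d), 9.9 kcal/mol at B3LYP-D3(BJ)/def2-TZVP, 11.5 kcal/mol at ωB97X-D/def2-TZVP and 8.4 kcal/mol at ωB97M-V/def2-TZVP.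

How large is each shift against the value from the method that produced the geometries? Beginning with the smaller basis, in electronic energy in the gas phase, the change from B3LYP-D3(BJ)/def2-SVP to B3LYP/6-31G(d)//B3LYP-D3(BJ)/def2-SVP raises the barrier, counted from the separated molecules, by 4.8 kcal/mol (this shift includes the effect of dropping the dispersion correction). Keeping the functional of the geometries, in electronic energy in the gas phase, the change from B3LYP-D3(BJ)/def2-SVP to B3LYP-D3(BJ)/def2-TZVP//B3LYP-D3(BJ)/def2-SVP raises the barrier, counted from the separated molecules, by 4.0 kcal/mol. Turning to another functional, in electronic energy in the gas phase, the change from B3LYP-D3(BJ)/def2-SVP to ωB97X-D/def2-TZVP//B3LYP-D3(BJ)/def2-SVP raises the barrier, counted from the separated molecules, by 5.6 kcal/mol.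

Where does the step lead, once the ring is closed? The geometry optimisation has its own answer, and the convention named above has another.

The step has a reaction energy of -16.2 kcal/mol in electronic energy between the minima at the two ends of the path at B3LYP-D3(BJ)/def2-SVP in the gas phase.

The calculation gives a reaction energy of -20.0 kcal/mol in electronic energy between the minima at the two ends of the path at ωB97M-V/def2-TZVP//B3LYP-D3(BJ)/def2-SVP in the gas phase.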